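We put the reaction on the board as drawn: `C[N:8]1N[C:5](=O)[CH2:4][C:1]1=[O:6]>>[O:6]=[C:1]=[CH2:4].C[N:8]1N[C:5]1=O`.

Which atom of the ring, the methylene carbon between the two carbonyl groups among them, changes its charge by the greatest amount on the way to the transition state?

The reactant `C[N:8]1N[C:5](=O)[CH2:4][C:1]1=[O:6]` is a five-membered ring with two adjacent nitrogens, two carbonyl groups and one methylene group. The products are a ketene, `[O:6]=[C:1]=[CH2:4]`, and a three-membered ring holding both nitrogens, `C[N:8]1N[C:5]1=O`. N8-C5 forms, while C4-C5 and N8-C1 break.

For the two product molecules we keep in mind that at the product end of the path the product molecules lie side by side in one complex.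

Reactant end of the path, transition state, product end: in that order, the labelled atoms' IAO charges, at B3LYP-D3(BJ)/def2-SVP, in e: C5 0.43, 0.49, 0.53; C4 -0.36, -0.49, -0.54; C1 0.41, 0.36, 0.45; N8 -0.11, -0.02, -0.22; O6 -0.46, -0.46, -0.27.

C4 is the methylene carbon, flanked in the ring by the two carbonyl carbons and destined to be the terminal carbon of the ketene, and the calculation finds that among the labelled atoms C4 has become more negative by 0.13 e on the way to the transition state, more than any other.

The Wiberg bond orders (IAO basis, at B3LYP-D3(BJ)/def2-SVP) of the bonds that change, again at the reactant end of the path, the transition state and the product end: N8-C5 0.01, 0.67, 1.03; C4-C5 0.96, 0.28, 0.00; N8-C1 1.16, 0.76, 0.01; C4-C1 0.96, 1.35, 1.72; C1-O6 1.74, 1.70, 2.06.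

C4-C5 ties the methylene carbon to the carbonyl carbon next to the nitrogen that bears hydrogen, N8-C1 ties the methylated nitrogen to the other carbonyl carbon, and among the bonds that form or break the one furthest along at the transition state is C4-C5, which breaks, at 71% of its change in bond order; the one least far along is N8-C1, which breaks, at 35%.

The synchronicity at the transition state is 0.80: it is counted only over the bonds that form or break (N8-C5, C4-C5 and N8-C1), not over those that only change their order, and 1 would mean that all of them have gone through the same share of their change in bond order.

Added up over the changing bonds that end at one atom, the Wiberg orders at the reactant end of the path, at the transition state and at the product end come to: C4 (C4-C5 and C4-C1): 1.92, 1.63, 1.72, at the transition state neither lowest nor highest by as much as 0.10.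

For the ring opening at C4-C5 and N8-C1 with closure at N8-C5, we get from the computed path a barrier in electronic energy above the minimum at the reactant end of the path at ωB97M-V/def2-TZVP//B3LYP-D3(BJ)/def2-SVP in the gas phase that comes to 94.2 kcal/mol.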